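I start with the drawing: `CC[C:5]#[N+:9][N-:6]C.C[C:1]#[C:4]C=O>>CC[c:5]1[n:9][n:6](C)[c:4](C=O)[c:1]1C`. C5 carries an ethyl group and is tied by a triple bond to N9, which holds the formal plus charge. N6 sits next to N9, holds the formal minus charge and carries a methyl group. In the other partner, C1 carries a methyl group, C4 carries the formyl group, and a triple bond joins the two. On the right of the arrow stands one five-membered ring with two neighbouring nitrogen atoms. Going round it, I read C5, N9, N6, C4, C1, and back to C5. The ethyl group stays on C5. The methyl group stays on C1. The formyl group stays on C4. The formal charges on N9 and N6 are gone on the right.

As drawn, from left to right, this step is a 1,3-dipolar cycloaddition of a nitrile imine to an alkyne.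

Now I read off the bonds. Two bonds form: C5-C1 and N6-C4. So the carbon with the ethyl group meets the carbon with the methyl group, and the nitrogen with the methyl group meets the carbon with the formyl group. Each new bond joins one partner to the other. C5-N9 and C1-C4 are triple as drawn on the left, and both stand in the ring on the right. That settles the drawing. What is open is the path.

I fix my terms now. Energies are given in electronic energy at B3LYP-D3(BJ)/def2-SVP in the gas phase and a barrier is counted from the complex of the two partners, unless something else is named. Also, by bond order is meant the Wiberg bond order in the IAO basis, by charge the IAO charge.

I look at C5-C1 and N6-C4 on the path itself. Once 2% of the stretch of the path in which the bonds change lies behind, the electronic energy at B3LYP-D3(BJ)/def2-SVP in the gas phase has come to 3.8 kcal/mol above the complex of the two partners; C5-C1 measures 2.47 Å (bond order 0.13), N6-C4 measures 2.80 Å (0.05).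

Where does the transition state lie? The transition state is reached at 15% of the stretch of the path in which the bonds change.

How high is that saddle point? The calculation finds a barrier of 5.0 kcal/mol at B3LYP-D3(BJ)/def2-SVP in the gas phase, in electronic energy, above the complex of the two partners. Right beside it stands a barrier of 7.9 kcal/mol at ωB97M-V/def2-TZVP//B3LYP-D3(BJ)/def2-SVP in the gas phase, in electronic energy, above the complex of the two partners.

How far have the forming bonds changed at that point? At the transition state the two forming bonds stand, on average, at 14% of their change in bond order; under 40% counts as early and over 60% as late, so it is early; the per cent of the stretch measures something else, the place on the way.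

Do C5-C1 and N6-C4 change together or one after the other? Along the path N6-C4 lags behind C5-C1. I pin that down bond by bond: C5-C1 has made half of its change by 35% of the stretch of the path in which the bonds change, and N6-C4 has made half of its change by 66% of that stretch. The path runs in one stage.

I go back to C5-C1 and N6-C4 once more, now near the close of the stretch. Once 97% of the stretch of the path in which the bonds change lies behind, the electronic energy at B3LYP-D3(BJ)/def2-SVP in the gas phase has come to 78.8 kcal/mol below the complex of the two partners; C5-C1 measures 1.45 Å (bond order 1.22), N6-C4 measures 1.43 Å (1.15). The path goes on beyond the point at 97% of that stretch: the energy there is still 28.5 kcal/mol above the minimum at the product end of the path. The step has a reaction energy of -107.3 kcal/mol at B3LYP-D3(BJ)/def2-SVP in the gas phase, in electronic energy, between the minima at the two ends of the path.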